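Note to self: start from the drawing, `CC(C)[c:2]1[cH:11][cH:6][cH:12][c:8]([O:7][CH2:13][CH:9]=[CH2:5])[cH:3]1`. The benzene ring carries two groups, the allyloxy chain on C8 and the isopropyl group on C2, with C3 as the one ring carbon between them. C3 bears a hydrogen and has the isopropyl-bearing C2 as a direct neighbour. On the other side of C8 sits C12, also bearing a hydrogen, and its second ring neighbour is C6, which carries nothing but hydrogen. The chain runs from O7 through C13 and C9 to the end carbon C5, with the double bond between C9 and C5.

That gives two ring carbons for C5 to reach, and four paths from the one structure. Path 1, as drawn: `CC(C)[c:2]1[cH:11][cH:6][cH:12][c:8]([O:7][CH2:13][CH:9]=[CH2:5])[cH:3]1>>CC(C)[C:2]1=[CH:3][C:8](=[O:7])[C@@H:12]([CH2:5][CH:9]=[CH2:13])[CH:6]=[CH:11]1`. Here C12-C5 forms and O7-C13 breaks in the same step. C8-O7 gains double-bond character, C13-C9 rises to a double bond and C9-C5 drops to a single bond. The allyl group ends up attached through its old end carbon, and C13 becomes the new methylene end. On the ring, C2-C3 rises to a double bond.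

Path 3 goes to the other neighbour of C8 and gives `[CH2:13]=[CH:9][CH2:5][C@H:3]1[C:8](=[O:7])[CH:12]=[CH:6][CH:11]=[C:2]1C(C)C`. Here C3-C5 forms, O7-C13 breaks, C8-O7 and C13-C9 rise to double bonds, C9-C5 drops to a single bond, and C11-C2 rises to a double bond. The new allyl-bearing carbon sits directly beside the isopropyl-bearing carbon in this product.

Paths 2 and 4 make and break the same bonds as paths 1 and 3, respectively. Path 2 gives `[CH2:13]=[CH:9][CH2:5][C@@H:12]1[CH:6]=[CH:11]C(C(C)C)=C[C:8]1=[O:7]`, with the opposite configuration drawn at C12. Path 4 gives `[CH2:13]=[CH:9][CH2:5][C@@H:3]1[C:8](=[O:7])C=C[CH:11]=[C:2]1C(C)C`, with the opposite configuration drawn at C3. Each of these products is the mirror image of the one drawn earlier for the same ring carbon, but the hand drawn is arbitrary: the reactant is achiral, so each path gives both enantiomers. The transition states of paths 1 and 3 are chairs, those of paths 2 and 4 boats.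

Open questions. At each saddle point, how long are the two changing bonds, and which has come further? How high is each barrier? Does the choice between C12 and C3 show up there, or the choice between chair and boat?

Convention for the bonds: bond orders are Wiberg bond orders in the IAO basis and charges are IAO charges, at B3LYP-D3(BJ)/def2-SVP.

The chair of path 1 shows lengths of 2.21 Å for C12-C5 and 2.11 Å for O7-C13 at the transition state of path 1. In the same vein, at the transition state of path 1, O7-C13 is further along than C12-C5. Path 3 has lengths of 2.20 Å for C3-C5 and 2.10 Å for O7-C13 at the transition state of path 3, and at the transition state of path 3, O7-C13 is further along than C3-C5. Now the boats. Path 2 has lengths of 2.28 Å for C12-C5 and 2.19 Å for O7-C13 at the transition state of path 2, and at the transition state of path 2, O7-C13 is further along than C12-C5. Path 4 has lengths of 2.27 Å for C3-C5 and 2.17 Å for O7-C13 at the transition state of path 4, and O7-C13 is further along than C3-C5 at the transition state of path 4. As for position along the path, the transition state is central in all four paths.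

Now the energies, all from the shared reactant. What follows is electronic energy at ωB97M-V/def2-TZVP on geometries from B3LYP-D3(BJ)/def2-SVP in the gas phase, with each barrier counted from the reactant at its lowest located minimum, wherever nothing else is named. For the four transition states, in rising order of the barrier in electronic energy above the reactant at its lowest located minimum at ωB97M-V/def2-TZVP//B3LYP-D3(BJ)/def2-SVP in the gas phase: path 3, 39.7 kcal/mol, and path 1, 40.2 kcal/mol, about the same; path 4, 44.6 kcal/mol, and path 2, 44.8 kcal/mol, about the same.

Taking the two chairs as a pair, the barrier in electronic energy above the reactant at its lowest located minimum at ωB97M-V/def2-TZVP//B3LYP-D3(BJ)/def2-SVP in the gas phase of path 3 and that of path 1 lie 0.5 kcal/mol apart, which counts as about the same. For this pair, path 3 and path 1 lie too close to name a winner. Staying on C3 and going from chair to boat, the barrier in electronic energy above the reactant at its lowest located minimum at ωB97M-V/def2-TZVP//B3LYP-D3(BJ)/def2-SVP in the gas phase of path 3 lies 4.9 kcal/mol below that of path 4. Across ring carbon and shape at once, the barrier in electronic energy above the reactant at its lowest located minimum at ωB97M-V/def2-TZVP//B3LYP-D3(BJ)/def2-SVP in the gas phase of path 2 lies 5.1 kcal/mol above that of path 3. The series as a whole spans a range of 5.1 kcal/mol between the lowest and the highest value of the barrier in electronic energy above the reactant at its lowest located minimum at ωB97M-V/def2-TZVP//B3LYP-D3(BJ)/def2-SVP in the gas phase in the series.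

The far end of each path, the four products: in rising order of the reaction energy in electronic energy between the reactant and the product, each at its lowest located minimum at ωB97M-V/def2-TZVP//B3LYP-D3(BJ)/def2-SVP in the gas phase: path 1, 7.6 kcal/mol, and path 2, 7.6 kcal/mol, and path 3, 8.3 kcal/mol, and path 4, 8.3 kcal/mol, about the same.

Back to the saddle points, with the breaking bond set side by side across the paths: in rising order of the length of O7-C13 at the transition state: path 3, 2.10 Å, and path 1, 2.11 Å, about the same; path 4, 2.17 Å, and path 2, 2.19 Å, about the same.

Does the barrier go along with the O7-C13 distance at the transition state?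

Among the four paths, in every pair that differs in both, the lower barrier in electronic energy above the reactant at its lowest located minimum at ωB97M-V/def2-TZVP//B3LYP-D3(BJ)/def2-SVP in the gas phase goes with the shorter O7-C13 distance at the transition state.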